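`CO[C:6]([CH:4]=[CH2:2])=[CH2:3].O=[N+]([O-])[C:7]1=[CH:8]CCC1`

I start with the ring of six atoms in which the bonds change: C2, C4, C6, C3, C7 and C8, in `CO[C:6]([CH:4]=[CH2:2])=[CH2:3].O=[N+]([O-])[C:7]1=[CH:8]CCC1>>CO[C:6]1=[CH:4][CH2:2][C@H:8]2CCC[C@@:7]2([N+](=O)[O-])[CH2:3]1`. I read the left side. One molecule is a chain of four carbons, C2, C4, C6 and C3, with double bonds at its two ends. C6 carries the methoxy group. The other molecule has its double bond between C7 and C8, inside a carbon ring. C7 carries the nitro group. Now the right side. Two bonds form: C2-C8 and C3-C7. C4-C6 rises to a double bond. C2-C4 drops to a single bond. C6-C3 drops to a single bond. C8-C7 drops to a single bond. The methoxy group stays on C6, and the nitro group stays on C7. C7 and C8 are now shared by the old ring and the new one. That settles the bookkeeping.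

As drawn, from left to right, this step is a Diels-Alder reaction. The group on the reacting carbon of the ring sits under the diene's two inner atoms, and the ring that holds the reacting double bond points away from them.

How high is the saddle point? Which number do I call the barrier? Where does the step end? I need a reference before I answer. Energies are given in electronic energy at ωB97M-V/def2-TZVP//B3LYP-D3(BJ)/def2-SVP in the gas phase and a barrier is counted from the separated molecules, unless something else is named. The bare saddle point comes out with a barrier of 17.1 kcal/mol above the separated molecules, in electronic energy at ωB97M-V/def2-TZVP//B3LYP-D3(BJ)/def2-SVP in the gas phase. That is my starting number. I will walk from it one kind of energy at a time.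

I take the first stop. The calculation now has a barrier of 19.0 kcal/mol above the separated molecules, in electronic energy with zero-point energy at ωB97M-V/def2-TZVP//B3LYP-D3(BJ)/def2-SVP in the gas phase. One stop on, I find a barrier of 18.0 kcal/mol above the separated molecules, in enthalpy at ωB97M-V/def2-TZVP//B3LYP-D3(BJ)/def2-SVP in the gas phase. At the next stop the saddle point carries a barrier of 33.5 kcal/mol above the separated molecules, in free energy (harmonic, 1 atm) at ωB97M-V/def2-TZVP//B3LYP-D3(BJ)/def2-SVP in the gas phase. I keep that kind of energy and change the treatment of the low modes. Then I read a barrier of 33.6 kcal/mol above the separated molecules, in free energy (low modes after Grimme, 1 atm) at ωB97M-V/def2-TZVP//B3LYP-D3(BJ)/def2-SVP in the gas phase.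

One choice remains, the standard state. A standard state for dissolved species is the reference concentration, fixed by convention, at which each species is counted in the free energy. I switch to it and go back to the first treatment of the low modes. Now I have a barrier of 31.6 kcal/mol above the separated molecules, in free energy (harmonic, 1 M) at ωB97M-V/def2-TZVP//B3LYP-D3(BJ)/def2-SVP in the gas phase. With the low modes changed again, I land on a barrier of 31.7 kcal/mol above the separated molecules, in free energy (low modes after Grimme, 1 M) at ωB97M-V/def2-TZVP//B3LYP-D3(BJ)/def2-SVP in the gas phase.

Now I go to the end of the step. The path shows a reaction energy that comes to -37.9 kcal/mol between the minima at the two ends of the path, in electronic energy at ωB97M-V/def2-TZVP//B3LYP-D3(BJ)/def2-SVP in the gas phase. The geometry calculation shows a reaction energy that comes to -34.6 kcal/mol between the minima at the two ends of the path, in electronic energy at B3LYP-D3(BJ)/def2-SVP in the gas phase.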